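`CS(=O)(=O)[N:9]=[N+:7]=[N-:3].C[C:5](CO)=[CH2:6]`

N9 of `CS(=O)(=O)[N:9]=[N+:7]=[N-:3]` carries a sulfonyl group, N7 stands in the middle of the azide chain and N3 is its free end. In `[CH2:6]=[C:5](C)CO` the double bond C6-C5 has a methylene end at C6, while C5 bears a methyl group and a hydroxymethyl group. The reaction as drawn is `CS(=O)(=O)[N:9]=[N+:7]=[N-:3].C[C:5](CO)=[CH2:6]>>CS(=O)(=O)[N:9]1[N:7]=[N:3][C@@:5](C)(CO)[CH2:6]1`. As drawn, from left to right, this step is a 1,3-dipolar cycloaddition of an azide to an alkene. Two bonds form, N9-C6 and N3-C5, and the drawn product is a ring of five atoms: N9, N7, N3, C5 and C6. C6-C5 drops to a single bond, and N9-N7 drops to a single bond as well. The sulfonyl group stays on N9, and the methyl and hydroxymethyl groups stay on C5.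

The forecaster reasoned that the sulfonyl group would lower the barrier a little. The two groups on C5 should hinder the approach of N3 and should raise the barrier somewhat. The forecaster reasoned that pairing C6 with N9 should push the barrier up as well. The forecaster expected a markedly exothermic reaction from the gain of two new sigma bonds in a five-membered ring. It reasoned that the sulfonyl-substituted ring would be somewhat weakened and that the alkene substituents would make the product slightly less favorable.

The height of the climb comes first. Here the level is ωB97M-V/def2-TZVP//B3LYP-D3(BJ)/def2-SVP in the gas phase, energies are told in electronic energy and a barrier is measured from the separated molecules, save where something else is named. For the saddle point of this path, the calculation gives a barrier of 20.4 kcal/mol at ωB97M-V/def2-TZVP//B3LYP-D3(BJ)/def2-SVP in the gas phase, in electronic energy, above the separated molecules. The blind forecast of 22.0 kcal/mol for the barrier in electronic energy above the separated molecules at ωB97M-V/def2-TZVP//B3LYP-D3(BJ)/def2-SVP in the gas phase came out 1.6 kcal/mol too high, which counts as a hit.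

The two partners also form a complex at the reactant end of the path, and this minimum is a second place to start. Counted from that complex, the same saddle point has a barrier of 28.5 kcal/mol at ωB97M-V/def2-TZVP//B3LYP-D3(BJ)/def2-SVP in the gas phase, in electronic energy, above the complex of the two partners. The distance between the two zeros comes next, taken at the geometry's own level. Counted from the complex of the two partners the barrier in electronic energy at B3LYP-D3(BJ)/def2-SVP in the gas phase is 12.8 kcal/mol higher than counted from the separated molecules. The depth of the complex is no sharp number here: in a double-zeta basis close partners borrow each other's basis functions, and that lowers both the complex and the transition state by a few kcal/mol against the separated molecules.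

The same structures can also be carried to other levels. Level after level on the same structures (the saddle point and the minima on both sides, from B3LYP-D3(BJ)/def2-SVP), the barrier in electronic energy above the separated molecules in the gas phase reads 12.1 kcal/mol at B3LYP-D3(BJ)/def2-SVP, 17.6 kcal/mol at PBE0-D3(BJ)/def2-TZVP, 18.3 kcal/mol at ωB97X-D/6-311+G(d,p), 17.2 kcal/mol at ωB97X-D/def2-SVP and 20.4 kcal/mol at ωB97M-V/def2-TZVP. Against the geometry's own level, going from B3LYP-D3(BJ)/def2-SVP to PBE0-D3(BJ)/def2-TZVP//B3LYP-D3(BJ)/def2-SVP, in electronic energy in the gas phase, raises the barrier, counted from the separated molecules, by 5.5 kcal/mol. In the same way, going from B3LYP-D3(BJ)/def2-SVP to ωB97X-D/6-311+G(d,p)//B3LYP-D3(BJ)/def2-SVP, in electronic energy in the gas phase, raises the barrier, counted from the separated molecules, by 6.2 kcal/mol. With the small basis kept, going from B3LYP-D3(BJ)/def2-SVP to ωB97X-D/def2-SVP//B3LYP-D3(BJ)/def2-SVP, in electronic energy in the gas phase, raises the barrier, counted from the separated molecules, by 5.1 kcal/mol.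

The last question is where the step leads. The step carries a -22.0 kcal/mol reaction energy at ωB97M-V/def2-TZVP//B3LYP-D3(BJ)/def2-SVP in the gas phase, in electronic energy, between the minima at the two ends of the path. The same path shows a -18.0 kcal/mol reaction energy at B3LYP-D3(BJ)/def2-SVP in the gas phase, in electronic energy, between the minima at the two ends of the path. The overall balance is a -33.4 kcal/mol reaction energy at ωB97M-V/def2-TZVP//B3LYP-D3(BJ)/def2-SVP in the gas phase, in electronic energy, between the separate, relaxed molecules of the two sides. The blind forecast of -27.0 kcal/mol for the reaction energy in electronic energy between the separate, relaxed molecules of the two sides at ωB97M-V/def2-TZVP//B3LYP-D3(BJ)/def2-SVP in the gas phase came out 6.4 kcal/mol too high.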